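How high is the barrier for this ketone to give up its carbonyl carbon, and what do I allow for on a next step of the same kind?

Start with what the drawing puts on the reacting atoms: `CCC[C:4]1=[C:1](C)[C@@H:3]2CC[C@H:6]1[C:5]2=[O:8]>>CCC[C:4]1=[CH:6]CC[CH:3]=[C:1]1C.[C-:5]#[O+:8]`. The step drawn here, read from left to right, is a cheletropic loss of carbon monoxide from a cyclic ketone to a diene.

C5 is the carbonyl carbon, double-bonded to O8, and its two other neighbours are C3 and C6. Each of those two carbons bears one hydrogen and a methylene group, and the two methylene groups are bonded to each other. C3 is also bonded to C1, and C6 to C4. C1 and C4 share the carbon-carbon double bond of the reactant; C1 bears a methyl group and C4 a propyl group. The reactant is therefore bicyclic: C3 and C6 are the bridgeheads, linked by three bridges, namely the one-atom carbonyl bridge, the two-atom bridge of C1 and C4, and the two-atom bridge of the methylene groups. Read around C1, C4, C6, the two methylene carbons and C3, and you have a six-membered ring, with C5 spanning it from C3 to C6.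

Two bonds break: C3-C5 and C6-C5. The carbonyl carbon leaves the skeleton with O8 as carbon monoxide, and C5-O8 goes from the double bond of the ketone to the triple bond of carbon monoxide. The six-membered ring remains as the diene. C3-C1 rises to a double bond, C4-C6 rises to a double bond, and C1-C4 drops to a single bond. C3 and C6 each keep one hydrogen, and the methylene groups stay as drawn.

Gas phase, electronic energies, barriers from the reactant at its lowest located minimum; the geometries come from B3LYP-D3(BJ)/def2-SVP. The barrier of this step: 36.6 kcal/mol at B3LYP/def2-SVP; 37.2 kcal/mol at B3LYP-D3(BJ)/def2-SVP; the move, +0.6 kcal/mol. Of its class 378 steps are computed alike: for them that move has a median of -1.1 kcal/mol, and eight of ten lie between -1.8 kcal/mol and -0.6 kcal/mol: this step lies over the upper end of that span. What to allow for on a next step of this class computed alike: 0.7 kcal/mol around the barrier at B3LYP/def2-SVP with the class's median added, as in eight of ten or more of these steps. Held against this step: the sum, 35.5 kcal/mol, lies 1.7 kcal/mol from the barrier at B3LYP-D3(BJ)/def2-SVP, 37.2 kcal/mol: outside the allowance.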